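`F[C:6]1=[C:7](C2OCCO2)[O:9][C:1](=[O:10])[C:8]1=[O:3]`

A: Start with the drawing, where the group on C7 is the one thing that varies. The 1,3-dioxolan-2-yl member reacts as `F[C:6]1=[C:7](C2OCCO2)[O:9][C:1](=[O:10])[C:8]1=[O:3]>>[O+:10]#[C-:1].F[C:6]([C:7](C1OCCO1)=[O:9])=[C:8]=[O:3]`, and the 4-fluorophenyl member starts from `O=C1OC(c2ccc(F)cc2)=C(F)C1=O`.

B: What else sits on the ring?

A: The reactant is a five-membered ring. C6 carries the fluorine, C8 carries O3 as a ketone oxygen, and C1 carries O10 as a carbonyl oxygen. O9 links C1 to C7.

B: Which bonds go?

A: Two break, O9-C1 and C1-C8, and C1 leaves with O10 as carbon monoxide. O9-C7 rises to a double bond, C6-C7 drops to a single bond, C8-C6 rises to a double bond and C1-O10 rises to a triple bond.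

B: Where does that put the varied group?

A: On C7, an atom that neither gains nor loses a bond as drawn. Its neighbour O9 loses one. C1 and C8 lie further off.

B: What would one have expected from the structures alone?

A: The forecaster reasoned that the flat 4-fluorophenyl group should conjugate with the new ketone carbonyl at C7. It thought that the reactant would share part of that stabilization. It expected the saturated acetal carbon of the 1,3-dioxolan-2-yl group to offer no such conjugation. It argued that the two oxygens of that group would disfavour carbonyl polarization at C7. The forecaster concluded that the 4-fluorophenyl member would have the lower barrier. It also reasoned that the distance between the group and the breaking bonds would limit the gap. Energies are given in electronic energy at ωB97M-V/def2-TZVP//B3LYP-D3(BJ)/def2-SVP in the gas phase and a barrier is counted from the reactant at its lowest located minimum, unless something else is named. On the direction of the effect, the blind forecast that the 4-fluorophenyl member would have the lower barrier does not hold: the barrier in electronic energy above the reactant at its lowest located minimum at ωB97M-V/def2-TZVP//B3LYP-D3(BJ)/def2-SVP in the gas phase for the 4-fluorophenyl member, 33.2 kcal/mol, is higher than that for the 1,3-dioxolan-2-yl member, 30.4 kcal/mol. The blind forecast of 1.5 kcal/mol for the gap by which the 4-fluorophenyl member would lie below the other, both barriers taken in electronic energy above the reactant at its lowest located minimum at ωB97M-V/def2-TZVP//B3LYP-D3(BJ)/def2-SVP in the gas phase, came out 4.3 kcal/mol too large.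

B: How do the two barriers stand, then?

A: In the calculation, the barrier in electronic energy above the reactant at its lowest located minimum at ωB97M-V/def2-TZVP//B3LYP-D3(BJ)/def2-SVP in the gas phase of the 1,3-dioxolan-2-yl member lies 2.8 kcal/mol below that of the 4-fluorophenyl member.

B: Now each transition state, one bond at a time. O9 is the neighbour of the group's carbon, so begin there.

A: The charges are IAO charges and the bond orders are of Wiberg's kind, in the IAO basis, at B3LYP-D3(BJ)/def2-SVP. For O9-C1 and the atoms around it, the two members are about the same in the share of its change in bond order that O9-C1 has made, the charge on O9, the charge on C1 and the charge on C8, all at the transition state.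

B: And the other breaking bond, C1-C8?

A: C1-C8 has made 68% of its change in bond order at the transition state of the 1,3-dioxolan-2-yl member, and C1-C8 has made 73% of its change in bond order at the transition state of the 4-fluorophenyl member.

B: How do the two bonds stand within the 1,3-dioxolan-2-yl member?

A: At the transition state of the 1,3-dioxolan-2-yl member, O9-C1 is further along than C1-C8.

B: Where on the path do these saddle points lie?

A: The transition state is late in both members.

B: And where does the step end?

A: Besides carbon monoxide, the products are the open chains `[O:3]=[C:8]=[C:6](F)[C:7](=[O:9])C1OCCO1` and `[O:3]=[C:8]=[C:6](F)[C:7](=[O:9])c1ccc(F)cc1`, each with a ketone at C7 and a ketene end at C8. The reaction energy in electronic energy between the separate, relaxed molecules of the two sides at ωB97M-V/def2-TZVP//B3LYP-D3(BJ)/def2-SVP in the gas phase for the 1,3-dioxolan-2-yl member, 18.0 kcal/mol, is lower than that for the 4-fluorophenyl member, 23.2 kcal/mol.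

B: And the barriers from the geometry calculation itself?

A: There, the barrier in electronic energy above the reactant at its lowest located minimum at B3LYP-D3(BJ)/def2-SVP in the gas phase for the 4-fluorophenyl member, 35.9 kcal/mol, is higher than that for the 1,3-dioxolan-2-yl member, 30.6 kcal/mol.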